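What sits on and next to the reacting atoms can be read from the drawn reaction: `O=C1CC[N+:5](=[CH2:1])[N-:7]1.C[CH:8]=[CH2:6]>>C[C@@H:8]1[CH2:1][N:5]2CCC(=O)[N:7]2[CH2:6]1`.

As drawn, from left to right, this step is a 1,3-dipolar cycloaddition of an azomethine imine to an alkene.

What surrounds the reacting atoms of the first molecule? In `[CH2:1]=[N+:5]1CCC(=O)[N-:7]1`, C1 is a methylene end, doubly bonded to N5, which carries the formal positive charge. N5 is bonded to N7, which carries the formal negative charge. Both nitrogens stand in a five-membered ring, completed by two methylene groups and a carbonyl carbon. N7 is bonded directly to that carbonyl carbon, and N5 to a methylene group.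

What sits on the alkene? In `[CH2:6]=[CH:8]C`, C8 bears the methyl group and one hydrogen, while C6 is a methylene end with two hydrogens.

Which bonds change? C1-C8 forms, and N7-C6 forms. C1-N5 drops to a single bond, and C8-C6 drops to a single bond.

What is new in the product? `C[C@@H:8]1[CH2:1][N:5]2CCC(=O)[N:7]2[CH2:6]1` holds a second five-membered ring, which shares both nitrogens with the original ring. Both formal charges are gone, and C8 is now a stereocentre.

Geometries from B3LYP-D3(BJ)/def2-SVP; on them electronic energies in the gas phase, barriers from the separated molecules.

This step's barrier reads 12.2 kcal/mol at M06-2X/def2-TZVP and 11.6 kcal/mol at ωB97M-V/def2-TZVP, a move by -0.6 kcal/mol. Computed alike, 339 steps of its class show a median move of -0.7 kcal/mol; eight of ten moves range from -1.2 kcal/mol to -0.1 kcal/mol: this step lies inside that span. The class's median added to the barrier at M06-2X/def2-TZVP estimates the barrier at ωB97M-V/def2-TZVP for a next step computed alike, 0.6 kcal/mol being the allowance: of the steps counted, eight of ten or more bear that out. By themselves this step's two barriers differ by 0.6 kcal/mol; the sum comes to 11.5 kcal/mol with the median, 0.1 kcal/mol away: within the allowance. The 339 steps counted include this step.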